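`Br[C:5]#[N+:1][O-:6].C[C:4](C)=[N:3]C(F)(F)F>>C[C:4]1(C)[O:6][N:1]=[C:5](Br)[N:3]1C(F)(F)F`

`Br[C:5]#[N+:1][O-:6].C[C:4](C)=[N:3]CC#N>>C[C:4]1(C)[O:6][N:1]=[C:5](Br)[N:3]1CC#N`

The two reactions drawn here belong to one class: read from left to right, each is a 1,3-dipolar cycloaddition of a nitrile oxide to an imine.

Both reactions start from the same molecule, a nitrile oxide in which bromine sits on C5, C5 is triple-bonded to N1, and the formally positive N1 carries the formally negative O6. The partner in both is an imine: C4 bears two methyl groups and is double-bonded to N3. In both reactions two bonds form, C5-N3 and O6-C4, joining the two ends of the nitrile oxide, C5 and O6, to the two atoms of the imine double bond. No bond breaks as drawn; C5-N1 drops to a double bond and N3-C4 drops to a single bond. The one group that differs stands on N3. In the trifluoromethyl member, N3 carries a carbon with three fluorines; in the cyanomethyl member, it carries a methylene carbon that bears a cyano group. N3 is one end of the new C5-N3 bond, so the changed group sits directly on a reacting atom. Each product is a neutral five-membered ring of C4, O6, N1, C5 and N3, with the two methyl groups on C4, bromine on C5 and the group of its member on N3.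

Every barrier below is computed at B3LYP-D3(BJ)/def2-SVP in the gas phase; for either member a barrier is the height above the separated molecules; a gap is called only where it is larger than 1.0 kcal/mol; both kinds of energy are computed on one set of geometries, optimised at B3LYP-D3(BJ)/def2-SVP, with the harmonic frequencies from there; 298.15 K and 1 atm, ideal gas, are the conditions of the free energies; from two separated molecules a barrier in free energy also counts the free motion that is lost when the two move as one at the saddle point, which the electronic energy leaves out.

In electronic energy, the trifluoromethyl member has a barrier of 5.0 kcal/mol and the cyanomethyl member one of 3.8 kcal/mol: the two lie 1.2 kcal/mol apart, and the cyanomethyl member has the lower barrier.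

In free energy one finds a barrier of 18.9 kcal/mol for the trifluoromethyl member and of 16.9 kcal/mol for the cyanomethyl member: the two lie 2.0 kcal/mol apart, and the cyanomethyl member has the lower barrier.

Between electronic energy and free energy the two barriers move by +13.9 kcal/mol (the trifluoromethyl member) and +13.1 kcal/mol (the cyanomethyl member); the cyanomethyl member's barrier less the trifluoromethyl member's makes a gap of -1.2 kcal/mol before the change and of -2.0 kcal/mol after, a move of 0.8 kcal/mol.

Over 70 counted pairs, made of 61 reactions of this class, the sizes of the moves have these medians: 13.1 kcal/mol for a barrier, 0.8 kcal/mol for a gap; for eight of ten gaps the move is 1.5 kcal/mol or less; counted over the 59 pairs whose gap is called in electronic energy: the same order in free energy in 46, the other order in none, too close to call in 13; this pair is one of those counted.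

If a further pair of this class is in question, the gap in electronic energy carries over to free energy as it is, within 1.5 kcal/mol in eight cases of ten; against a gap's 0.8 kcal/mol, a barrier's own median move is 13.1 kcal/mol: twice as much or more; none of these numbers says how accurate the harmonic treatment is.

This pair's own move of the gap, 0.8 kcal/mol, lies within the 1.5 kcal/mol that covers eight cases of ten; the cyanomethyl member has the lower barrier in electronic energy and in free energy alike: the order holds.

How often such an estimate holds was counted on some computed cases of the class; for further cases it may hold less often.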